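I start with what the forecaster had. It saw the structures, the bonds that change, the level and the medium. It saw no number of the calculation.

So I read the drawing as it did: `CO[c:3]1o[cH:9][cH:4][cH:7]1.COC(=O)OC[CH:2]=[O:1]>>COC(=O)OC[C@H:2]1[C@:3]2(OC)O[C@@H:9]([CH:4]=[CH:7]2)[O:1]1`.

The step drawn here, read from left to right, is a hetero-Diels-Alder reaction of a diene with a heterodienophile.

Partner A is `CO[c:3]1[cH:7][cH:4][cH:9]o1`, which bears C3, C4, C7 and C9, and partner B is `COC(=O)OC[CH:2]=[O:1]`, which bears O1 and C2.

I go through the atoms. C3 carries the methoxy group and the ring oxygen. C9 is the other ring carbon bonded to that oxygen. C2 and O1 are the two atoms of the aldehyde's carbonyl group. Two bonds form: C3-C2 and C9-O1. C2-O1 drops to a single bond. C7-C4 rises to a double bond. C3-C7 drops to a single bond, and so does C4-C9.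

Now the forecaster's reasoning, in short. The forecaster reasoned that the methoxy group and the ring oxygen would push electron density into the diene. It expected C2 to be the electrophilic end of the carbonyl group. The forecaster reasoned that positive character would build on C3 and negative charge on O1. It expected the C3-C2 bond to run ahead of the closure at O1. The C9-O1 contact should be the weaker and longer one. The forecaster reasoned that the ring's lost stabilisation and a reluctant carbonyl partner would push the barrier up. It thought that the methoxy donation and the carbonate substituent would pull the barrier down somewhat. The forecaster judged that the transition state would be central overall.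

I turn to the calculation, and I begin with energy.

Unless something else is named, an energy here is an electronic energy at B3LYP-D3(BJ)/def2-TZVP on geometries from B3LYP-D3(BJ)/def2-SVP in the gas phase and a barrier is counted from the separated molecules.

I take the small basis first, which brings a barrier of 17.9 kcal/mol above the separated molecules, in electronic energy at B3LYP-D3(BJ)/def2-SVP in the gas phase. The figure I am after is a barrier of 22.8 kcal/mol above the separated molecules, in electronic energy at B3LYP-D3(BJ)/def2-TZVP//B3LYP-D3(BJ)/def2-SVP in the gas phase.

The blind forecast of 22.0 kcal/mol for the barrier in electronic energy above the separated molecules at B3LYP-D3(BJ)/def2-TZVP//B3LYP-D3(BJ)/def2-SVP in the gas phase came out 0.8 kcal/mol too low, which counts as a hit.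

What does the change of shape cost? For the ring partner the calculation has 30.5 kcal/mol of electronic energy to distort partner A into its transition-state shape at B3LYP-D3(BJ)/def2-SVP in the gas phase. For the aldehyde partner it has 21.2 kcal/mol of electronic energy to distort partner B into its transition-state shape at B3LYP-D3(BJ)/def2-SVP in the gas phase. Next comes an electronic interaction energy of -33.7 kcal/mol between the two distorted partners at the transition state at B3LYP-D3(BJ)/def2-SVP in the gas phase. For the two ends of the step I note a 3.9 kcal/mol reaction energy between the separate, relaxed molecules of the two sides, in electronic energy at B3LYP-D3(BJ)/def2-TZVP//B3LYP-D3(BJ)/def2-SVP in the gas phase.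

Now the geometry. The path has a single stage. At the saddle point the reacting atoms form a ring of six atoms, and its shape is endo.

The optimised structure has C3-C2 at 1.92 Å at the transition state.

The forecast of 1.98 Å for C3-C2 came out 0.06 Å too long, which counts as a hit.

The oxygen end comes next, with C9-O1 at 1.99 Å.

The forecast of 2.45 Å for C9-O1 came out 0.46 Å too long.

For scale, I set beside these C3-C2 at 1.59 Å at the product end of the path and C9-O1 at 1.45 Å.

I want a second measure of the bonds.

By bond order is meant the Wiberg bond order in the IAO basis, by charge the IAO charge, at B3LYP-D3(BJ)/def2-SVP.

Inside partner A I find C7-C4 with a bond order of 1.61 at the transition state, C3-C7 with a bond order of 1.16 and C4-C9 with a bond order of 1.25. Partner B has C2-O1 with a bond order of 1.34.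

Which way does charge go? I check the orbitals: the gap from the HOMO of partner A to the LUMO of partner B at B3LYP-D3(BJ)/def2-SVP, 4.5 eV, is smaller than the gap from the HOMO of partner B to the LUMO of partner A at B3LYP-D3(BJ)/def2-SVP, 7.9 eV. Partner A has given up 0.32 e of charge at the transition state, and partner B has taken up 0.32 e of charge at the transition state.

Last, I ask how far the forming bonds have come. C3-C2 has covered 59% of the way to its product bond order at the transition state, and C9-O1 has covered 42% of the way to its product bond order. On average the two forming bonds stand at 51% of their change in bond order.

The blind forecast that the transition state would be central holds: the transition state is central. This step's reaction energy is better taken from ωB97M-V/def2-TZVP, which on the same geometries gives -5.1 kcal/mol. In electronic energy the step is therefore downhill, not uphill.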